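Which bonds have to be made and broken in `CC(=O)[N-:1][N+:5](C)=[CH2:2].CN(C)[CH:8]=[CH2:3]>>CC(=O)[N:1]1[N:5](C)[CH2:2][C@H:8](N(C)C)[CH2:3]1`, and how high is the barrier of this step?

As drawn, from left to right, this step is a 1,3-dipolar cycloaddition of an azomethine imine to an alkene.

C2-C8 and N1-C3 have to be made, and each joins one molecule to the other. Nothing is broken outright: C2-N5 drops to a single bond, and C8-C3 drops to a single bond. The azomethine imine is an open chain of N1, N5 and C2. N1 carries the formal negative charge and an acetyl group. N5 carries the formal positive charge and a methyl group, and it is double-bonded to C2, a methylene end. In the alkene, C8 bears the dimethylamino group and one hydrogen, and C3 is a methylene end. The product is a five-membered ring of N1, N5, C2, C8 and C3, and both formal charges are gone. N1 is now a neutral amide nitrogen, and C8 is a stereocentre bearing the dimethylamino group. The transition state of this step has the exo shape, with dimethylamino as the reference group.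

In this class two molecules meet at the saddle point; its barriers here are measured from the separated molecules, at B3LYP-D3(BJ)/def2-SVP, gas phase, on that level's own geometries and harmonic frequencies. Vibrations keep half a quantum each even at absolute zero: the zero-point energy; its change on the way to the saddle point goes into the barrier. For this step the calculation gives 13.6 kcal/mol in electronic energy and 14.9 kcal/mol with zero-point energy: its correction is +1.3 kcal/mol. +1.5 kcal/mol is the median correction over 101 of the class's steps, and +1.2 kcal/mol to +1.7 kcal/mol holds four in five of them; the step told here lies inside that range. With 1.5 kcal/mol added, the electronic barrier met the barrier with zero-point energy within 0.3 kcal/mol in at least four of five counted steps; the same serves for a further step of the class. Tried on this step: 13.6 kcal/mol and 1.5 kcal/mol add up to 15.1 kcal/mol; the calculation gives 14.9 kcal/mol: 0.2 kcal/mol off, inside the margin.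

How often such an estimate holds was counted on some computed cases of the class; for further cases it may hold less often.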